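Let us take this case from the position of somebody who has only the drawings. What could the forecaster see? The reactant `[H]/N=[C:9](/[O:5][C:6]#N)[O:4]C`, the two products `C[O:4][C:6]#N` and `N=[C:9]=[O:5]`, and the list of bonds that change. What could it not see? Any number of the calculation.

Read the drawings yourself for a moment. In the reactant, C9 carries three groups: the imine nitrogen, the methoxy oxygen O4 and the oxygen O5, which in turn bears the cyano carbon C6. In the products, the cyano carbon sits on O4, and C9 keeps O5 and its nitrogen. Between the two pictures O4-C6 forms, O5-C6 breaks and C9-O4 breaks. The reacting atoms C9, O4, C6 and O5 make a ring of four atoms at the saddle point.

How did the forecaster get from there to a barrier? The forecaster reasoned that C6 could accept a lone pair of O4. It thought that a push from the imine nitrogen and the developing cumulene would ease the loss of O4 from C9. Against that, the forecaster argued that the small ring would be costly and, mistakenly, that C6 would have to take up a partly tetrahedral arrangement (a cyano carbon that accepts a lone pair goes from linear toward trigonal). It reasoned that the bond to be broken at C9 should be a strong carbon-oxygen single bond. The barrier was therefore expected to lie above that of a rotation and below that of a homolysis.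

And where would the saddle point sit between the two sides? The forecaster thought that the stable products would pull it toward the reactant, but it judged that exchanging two bonds in one step would keep it balanced. Its guess was a central transition state. The forecaster pictured the two bonds at O4 as equally stretched, and it expected each to stand between bonded and separated.

Now to the calculation, geometry before energy. The saddle point shows 1.52 Å for O4-C6 and 1.63 Å for O5-C6 and 1.62 Å for C9-O4 at the transition state. How much bonding is left in those distances? You need a convention here: bond orders are Wiberg bond orders in the IAO basis and charges are IAO charges, at B3LYP-D3(BJ)/def2-SVP on the data set's geometries. The ring then shows O4-C6 with a bond order of 0.69 at the transition state, O5-C6 with a bond order of 0.58 and C9-O4 with a bond order of 0.59. The fourth edge of the ring is C9-O5 with a bond order of 1.28. On the two breaking bonds: O5-C6 and C9-O4 are about equally far along at the transition state. Over the ring as a whole, the three forming and breaking bonds have made 51% of their change in bond order on average at the transition state.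

How high is all this? A word on conventions: the level is B3LYP-D3/TZVP in the gas phase and the energies are given in electronic energy, unless something else is named; a barrier is counted from the reactant as the data set optimised it on its own. The RGD1 data set reports no path followed from this saddle point at a DFT level; it assigned the saddle point to this reaction with a trained classifier; the energies, at B3LYP-D3/TZVP, are the set's own, and the bond orders and charges are ours, at B3LYP-D3(BJ)/def2-SVP on the set's geometries. The calculation gives a 57.3 kcal/mol barrier in electronic energy at B3LYP-D3/TZVP in the gas phase (above the reactant as the data set optimised it on its own). Between the two sides it gives a -10.9 kcal/mol reaction energy in electronic energy at B3LYP-D3/TZVP in the gas phase (between the molecules of the two sides, each as the data set optimised it on its own). For the way back you have a reverse barrier in electronic energy at B3LYP-D3/TZVP in the gas phase (above the separate products, each as the data set optimised it on its own) that comes to 68.2 kcal/mol.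

That leaves the verdicts, item by item. On the height: the blind forecast of 38.0 kcal/mol for the barrier in electronic energy at B3LYP-D3/TZVP in the gas phase (above the reactant as the data set optimised it on its own) was 19.3 kcal/mol too low. On the forming bond: the blind forecast of 1.95 Å for O4-C6 at the transition state was 0.43 Å too long. On the breaking bond at C9: the forecast of 1.95 Å for C9-O4 was 0.33 Å too long. On the place of the saddle point: the blind forecast that the transition state would be central holds: this is a central transition state.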